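`C=CC[N+:2](=[CH2:6])[O-:8].COB(OC)[C:3]#[CH:4]`

Both reactants carry a pair of formal charges, positive on N2 and negative on O8, and N2 is double-bonded to the methylene carbon C6. In the allyl member, `C=CC[N+:2](=[CH2:6])[O-:8]`, a saturated carbon joins N2 to the terminal alkene. In the phenyl member, `[CH2:6]=[N+:2]([O-:8])c1ccccc1`, a carbon of the benzene ring is bonded to N2 directly. The partner is the same in both, `[CH:4]#[C:3]B(OC)OC`, with boron on C3 and hydrogen on the terminal carbon C4. The reaction as drawn for the allyl member is `C=CC[N+:2](=[CH2:6])[O-:8].COB(OC)[C:3]#[CH:4]>>C=CC[N:2]1[CH2:6][CH:4]=[C:3](B(OC)OC)[O:8]1`. Two bonds form, C6-C4 and O8-C3, and a ring of five atoms closes, with the boron group on C3 beside O8. C6-N2 drops to a single bond, and the triple bond C4-C3 is drawn double in the product. The group that varies sits on N2, which stays bonded to the same three atoms throughout. N2 is joined to C6 and to O8, and each of these two atoms takes on a new bond.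

The forecaster reasoned that the phenyl group would be conjugated with the dipole and that the allyl group would not. It reasoned that this conjugation would steady the reactant and would be partly lost at the transition state. The forecaster expected phenyl also to dull the dipole, and expected the allyl member to keep a higher-lying filled orbital. The forecaster concluded that the allyl member should have the lower barrier, and it guessed how wide the gap would be.

Unless something else is named, barriers are counted from the separated molecules and given in electronic energy, in the gas phase, at ωB97M-V/def2-TZVP//B3LYP-D3(BJ)/def2-SVP. On the order of the two barriers, the blind forecast that the allyl member would have the lower barrier does not hold: the barrier in electronic energy above the separated molecules at ωB97M-V/def2-TZVP//B3LYP-D3(BJ)/def2-SVP in the gas phase for the phenyl member, 5.1 kcal/mol, is lower than that for the allyl member, 8.1 kcal/mol. The blind forecast of 2.5 kcal/mol for the gap by which the allyl member would lie below the other, both barriers taken in electronic energy above the separated molecules at ωB97M-V/def2-TZVP//B3LYP-D3(BJ)/def2-SVP in the gas phase, came out 5.5 kcal/mol too large. In the calculation, the barrier in electronic energy above the separated molecules at ωB97M-V/def2-TZVP//B3LYP-D3(BJ)/def2-SVP in the gas phase of the allyl member lies 3.0 kcal/mol above that of the phenyl member.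

At the transition states, the bonds to ask about are the two new ones, both on atoms joined to N2. The bond orders are of Wiberg's kind, in the IAO basis, at B3LYP-D3(BJ)/def2-SVP. At the transition state of the allyl member, C6-C4 is further along than O8-C3, and at the transition state of the phenyl member, C6-C4 is further along than O8-C3. Along the path, the transition state is early in both members. Across the pair, the two members are about the same in the mean share of their change in bond order that the two forming bonds have made, the share of its change in bond order that C6-C4 has made, the share of its change in bond order that O8-C3 has made and the synchronicity, all at the transition state.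

The step ends in `C=CCN1CC=C(B(OC)OC)O1` for the allyl member and in `COB(OC)C1=CCN(c2ccccc2)O1` for the phenyl member, and the reaction energy in electronic energy between the separate, relaxed molecules of the two sides at ωB97M-V/def2-TZVP//B3LYP-D3(BJ)/def2-SVP in the gas phase for the phenyl member, -48.8 kcal/mol, is lower than that for the allyl member, -46.2 kcal/mol. The two transition states also carry a second pair of energies: the barrier in electronic energy above the separated molecules at B3LYP-D3(BJ)/def2-SVP in the gas phase for the allyl member, 0.7 kcal/mol, is higher than that for the phenyl member, -1.8 kcal/mol.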